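Let us put the two reactions side by side on the board and read what is drawn. The methyl member is `C/[N:2]=[C:9](N)/[C:4](C)=[CH:7]\C>>C[N:2]1[C:9](N)=[C:4](C)[CH:7]1C`, and its hydrogen counterpart is `C/[N:2]=[C:9](N)/[CH:4]=[CH:7]\C>>C[N:2]1[C:9](N)=[CH:4][CH:7]1C`. In both, a chain of four atoms runs from C7 through C4 and C9 to N2. C7 carries a methyl group and a hydrogen, N2 carries a methyl group, and C9 carries the amino group. The ends of the chain meet: C7-N2 forms, and a ring of four atoms is made. Within the chain, C4-C7 drops to a single bond, C9-C4 rises to a double bond, and C9-N2 drops to a single bond.

The one change sits on C4. That atom is an inner member of the chain, directly joined to C7, and it takes no part in the new bond itself. In one member it bears a methyl group, in the other a hydrogen.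

What would one expect from the structures alone? The forecaster reasoned that a group on an inner carbon should have only a small effect. It reasoned that the methyl group would push the open chain toward the folded arrangement needed for closure, and that this should make the climb from the reactant minimum smaller. The forecaster argued that the methyl group would also strengthen the push of the carbon-carbon double bond toward nitrogen. It thought the product's double bond would be more substituted and more stable, and that the transition state should inherit some of this. The forecaster expected the methyl member to have the lower barrier.

Now we need energies, and for those the level is ωB97M-V/def2-TZVP//B3LYP-D3(BJ)/def2-SVP in the gas phase and the energies are given in electronic energy, unless something else is named; a barrier is counted from the minimum at the reactant end of the path. For our pair the calculation finds that the barrier in electronic energy above the minimum at the reactant end of the path at ωB97M-V/def2-TZVP//B3LYP-D3(BJ)/def2-SVP in the gas phase of the methyl member and that of the hydrogen member lie 0.5 kcal/mol apart, which counts as about the same. On the two barriers: the blind forecast that the methyl member would have the lower barrier does not hold: the barrier in electronic energy above the minimum at the reactant end of the path at ωB97M-V/def2-TZVP//B3LYP-D3(BJ)/def2-SVP in the gas phase for the hydrogen member, 48.6 kcal/mol, and that for the methyl member, 48.1 kcal/mol, are about the same.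

Next we look at each transition state, beginning with the bond next to the changed position. A word on terms: by bond order is meant the Wiberg bond order in the IAO basis, at B3LYP-D3(BJ)/def2-SVP. For the new bond the calculation finds that the share of its change in bond order that C7-N2 has made at the transition state of the hydrogen member, 51%, and that at the transition state of the methyl member, 52%, are about the same. As for the place of the saddle point on the path, the transition state is central in both members.

We still have to ask where each step ends, and there the calculation finds that the reaction energy in electronic energy between the minima at the two ends of the path at ωB97M-V/def2-TZVP//B3LYP-D3(BJ)/def2-SVP in the gas phase for the methyl member, 18.0 kcal/mol, is lower than that for the hydrogen member, 19.1 kcal/mol.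

Finally we can look at the climb with the geometry's own method. There the calculation gives a barrier for the methyl member of 46.5 kcal/mol in electronic energy above the minimum at the reactant end of the path at B3LYP-D3(BJ)/def2-SVP in the gas phase. Beside it stands a barrier for the hydrogen member of 48.6 kcal/mol in electronic energy above the minimum at the reactant end of the path at B3LYP-D3(BJ)/def2-SVP in the gas phase.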